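A: Look at `COc1ccccc1[S@@:4]([CH2:9][CH:6]=[CH2:2])=[O:3]>>COc1ccccc1[S:4][O:3][CH2:2][CH:6]=[CH2:9]`. C2-O3 forms. C9-S4 breaks. As drawn, from left to right, this step is a [2,3]-sigmatropic rearrangement of an allylic sulfoxide or selenoxide (the Mislow-Evans type).

B: Take me through the drawing, atom by atom.

A: On the left S4 carries the aryl ring with its methoxy group, then O3 and C9. C9 is joined to C6, and C6 is joined to C2 by the double bond. On the right O3 stands between S4 and C2, and the double bond lies between C6 and C9.

B: So C6-C9 rises to a double bond, C2-C6 drops to a single bond, and S4-O3 drops to a single bond. The aryl ring stays on S4 on both sides.

A: Yes, and the chain of C9, C6 and C2 is bound through opposite ends on the two sides. C9 starts as the methylene carbon on S4 and becomes the terminal carbon of the double bond. C2 starts as the terminal carbon of the double bond and becomes the methylene carbon on O3.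

B: Name the reacting atoms.

A: S4, O3, C2, C6 and C9. At the transition state they form a ring of five atoms.

B: Then the path needs its terms.

A: Unless something else is named, an energy here is an electronic energy at B3LYP-D3(BJ)/def2-SVP in the gas phase, and a barrier is counted from the minimum at the reactant end of the path. Likewise, by bond order is meant the Wiberg bond order in the IAO basis.

B: The atoms to watch are C2 and O3, C9 and S4.

A: Take C2-O3 and C9-S4: at 51% of the stretch of the path in which the bonds change the electronic energy at B3LYP-D3(BJ)/def2-SVP in the gas phase is 12.4 kcal/mol above the minimum at the reactant end of the path, with C2-O3 at 2.12 Å (bond order 0.33), C9-S4 at 2.47 Å (0.34).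

B: Where does the transition state lie?

A: The transition state lies at 54% of the stretch of the path in which the bonds change.

B: How far have the bond changes come there?

A: Judged by how far the bond changes have come at the transition state, 49% on average (under 40% early, over 60% late), the transition state is central; the per cent of the stretch says where it lies on the way, which is another measure.

B: How high is that saddle point?

A: The calculation gives a barrier of 12.4 kcal/mol in electronic energy above the minimum at the reactant end of the path at B3LYP-D3(BJ)/def2-SVP in the gas phase. The same saddle point carries a barrier of 24.5 kcal/mol in electronic energy above the minimum at the reactant end of the path at ωB97M-V/def2-TZVP//B3LYP-D3(BJ)/def2-SVP in the gas phase.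

B: Do the two bonds change together or one after the other?

A: Along the path C2-O3 lags behind C9-S4.

B: Where is each of them half changed?

A: C9-S4 is half changed at 44% of the stretch of the path in which the bonds change, and C2-O3 is half changed at 63% of that stretch.

B: Once more C2-O3 and C9-S4.

A: For those two, next comes this: at 75% of the stretch of the path in which the bonds change the electronic energy at B3LYP-D3(BJ)/def2-SVP in the gas phase is 9.2 kcal/mol above the minimum at the reactant end of the path, with C2-O3 at 1.78 Å (bond order 0.64), C9-S4 at 2.66 Å (0.15). At 75% of that stretch the path is not yet at its end: the energy there lies 17.1 kcal/mol above the minimum at the product end of the path. The step has a reaction energy of -7.9 kcal/mol in electronic energy between the minima at the two ends of the path at B3LYP-D3(BJ)/def2-SVP in the gas phase. Oxidised sulfur needs a larger basis than def2-SVP. B3LYP-D3(BJ)/def2-SVP puts this step's reaction energy too low: on the same geometries ωB97M-V/def2-TZVP gives +1.5 kcal/mol. By experiment, the equilibrium between an allylic sulfoxide and its sulfenate usually lies on the side of the sulfoxide.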